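`[CH:2]#[N+:1][O-:5].C[CH:8]=[O:9]`

Notes to self: what does putting a vinyl group on C2 in place of hydrogen do to this ring-forming step?

The hydrogen member is `[CH:2]#[N+:1][O-:5].C[CH:8]=[O:9]>>C[C@@H:8]1[O:5][N:1]=[CH:2][O:9]1`. The vinyl member is `C=C[C:2]#[N+:1][O-:5].C[CH:8]=[O:9]>>C=C[C:2]1=[N:1][O:5][C@@H:8](C)[O:9]1`. The aldehyde `CC=O` is the same in both.

Reading the drawings: two bonds form, C2-O9 and O5-C8. O9-C8 drops to a single bond, and N1-C2 drops from a triple to a double bond. The new ring runs C8, O5, N1, C2, O9, so it has five atoms. The varied group stands directly on C2, an atom that gains a bond. O5, the other end of the carbon-nitrogen-oxygen unit, lies two bonds away from C2.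

What is open, then? How high is each barrier? Does the group touch the bond on its own carbon, the distant one, or both? Where does each member end up?

Barrier first. Unless something else is named, an energy here is an electronic energy at ωB97M-V/def2-TZVP on geometries from B3LYP-D3(BJ)/def2-SVP in the gas phase and a barrier is counted from the separated molecules. In the calculation, going from the hydrogen member to the vinyl member lowers the barrier in electronic energy above the separated molecules at ωB97M-V/def2-TZVP//B3LYP-D3(BJ)/def2-SVP in the gas phase by 4.5 kcal/mol, from 14.9 kcal/mol to 10.4 kcal/mol.

Now each transition state, one bond at a time. The bond orders are of Wiberg's kind, in the IAO basis, at B3LYP-D3(BJ)/def2-SVP. The group stands on C2. The bond to ask about now is C2-O9. How do the two members compare there, and how evenly do the new bonds grow? The two members are about the same in the C2-O9 distance, the mean share of their change in bond order that the two forming bonds have made and the synchronicity, all at the transition state.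

Then the distant bond, O5-C8, between the oxygen of the unit and the aldehyde carbon. O5-C8 at the transition state of the hydrogen member, 2.16 Å, is longer than that bond at the transition state of the vinyl member, 2.11 Å.

Next, the two new bonds inside each member, hydrogen member to start with. The optimised structure has this: C2-O9 at the transition state of the hydrogen member, 1.94 Å, is shorter than O5-C8, 2.16 Å. As for progress, at the transition state of the hydrogen member, C2-O9 and O5-C8 are about equally far along.

Same question for the vinyl member. Computed distances there: O5-C8 at the transition state of the vinyl member, 2.11 Å, is longer than C2-O9, 1.97 Å. On progress, O5-C8 and C2-O9 are about equally far along at the transition state of the vinyl member.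

How far along the path do these saddle points sit? The transition state is early in both members.

And where does the step end, once the five-membered ring is closed? The reaction energy in electronic energy between the separate, relaxed molecules of the two sides at ωB97M-V/def2-TZVP//B3LYP-D3(BJ)/def2-SVP in the gas phase for the vinyl member, -42.1 kcal/mol, is lower than that for the hydrogen member, -39.8 kcal/mol.

One more look at the two barriers, this time from the energies of the geometry optimisation: the barrier in electronic energy above the separated molecules at B3LYP-D3(BJ)/def2-SVP in the gas phase for the vinyl member, 8.4 kcal/mol, is lower than that for the hydrogen member, 13.1 kcal/mol.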